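Bonds to track in `CN(C)C(=O)[C@@:8]1(C(F)(F)F)[CH2:1][C:4](=O)[O:9]1>>CN(C)C(=O)[C:8](C(F)(F)F)=[CH2:1].O=[C:4]=[O:9]`: C1-C4 and C8-O9. As drawn, from left to right, this step is a loss of carbon dioxide from a beta-lactone ([2+2] cycloreversion to an alkene). The reactant, `CN(C)C(=O)[C@@:8]1(C(F)(F)F)[CH2:1][C:4](=O)[O:9]1`, has a four-membered ring made of C8, C1, C4 and O9. C8 is bonded to O9 and C1, and also carries a trifluoromethyl group and a dimethylamide group, the latter attached through its carbonyl carbon. That makes four different substituents on C8, and the drawing marks it as a stereocentre. C1 is the ring methylene between C8 and C4. C4 is the ring's carbonyl carbon: it has an exocyclic oxygen and a single bond to O9. The product side has two molecules. One is the alkene `[CH2:1]=[C:8](C(=O)N(C)C)C(F)(F)F`, where C1 is a methylene end and C8 is an alkene carbon bearing the trifluoromethyl and dimethylamide groups, with its stereocentre gone. The other is carbon dioxide, `O=[C:4]=[O:9]`, with C4 between O9 and the exocyclic oxygen. C1-C4 breaks and C8-O9 breaks. No two atoms that are unbonded in the reactant end up bonded. Note for later: C1-C8 rises to a double bond, and O9-C4 rises to a double bond.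

Electronic energies in the gas phase are used throughout; each reaction energy is taken between the separate, relaxed molecules of the two sides; both levels are run on one set of geometries, from B3LYP-D3(BJ)/def2-SVP. The reaction energy of this step is -10.0 kcal/mol at M06-2X/def2-TZVP, -8.8 kcal/mol at ωB97M-V/def2-TZVP; the shift is +1.2 kcal/mol. For this class (172 counted steps), the median shift is +1.9 kcal/mol, with eight of ten between +1.2 kcal/mol and +2.3 kcal/mol; this step is among those counted and lies at the lower end of that span. With a further step of this class in hand, add 1.9 kcal/mol to its reaction energy at M06-2X/def2-TZVP to estimate the one at ωB97M-V/def2-TZVP, usually to within 0.7 kcal/mol, that span's farthest reach from its median; such a margin covers the move from one level to the other and says nothing of the error left at the second. On this step: -10.0 kcal/mol plus 1.9 kcal/mol gives -8.1 kcal/mol; the calculation at ωB97M-V/def2-TZVP has -8.8 kcal/mol; the difference, 0.7 kcal/mol, is inside the margin.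

How often such an estimate holds was counted on some computed cases of the class; for further cases it may hold less often.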